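The bonds to be made and broken are read off the reaction as drawn: `COC(=O)C[N-:9]/[N+:3](C)=[N:2]/C.FC(F)(F)[C:4]#[CH:1]>>COC(=O)C[N:9]1[N:3](C)[N:2](C)[C:4](C(F)(F)F)=[CH:1]1`.

As drawn, from left to right, this step is a 1,3-dipolar cycloaddition of an azimine to an alkyne.

Which bonds are new? Two bonds form, N2-C4 and N9-C1. Each joins one end of the nitrogen chain of the azimine to one carbon of the alkyne.

Does any bond break? None does as drawn. N2-N3, a double bond in the azimine, drops to a single bond. C4-C1, a triple bond in the alkyne, is a double bond in the product. N3-N9 is drawn as a single bond on both sides of the arrow.

What sits on the nitrogen chain? In `COC(=O)C[N-:9]/[N+:3](C)=[N:2]/C` three nitrogens stand in a row: N9, N3 and N2. N3, the middle atom, bears a methyl group and the positive formal charge. N9, at one end, bears the negative formal charge and a methylene group, and that methylene carries a methyl ester. N2, at the other end, bears a methyl group.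

What sits on the alkyne? In `FC(F)(F)[C:4]#[CH:1]` C1 is the terminal carbon and bears a hydrogen, and C4 bears the trifluoromethyl group.

Which end goes to which carbon? As drawn, N2, the end with the methyl group, bonds to C4, the carbon with the trifluoromethyl group. N9, the end with the ester side chain, bonds to C1, the carbon with the hydrogen.

What is new in the product? `COC(=O)C[N:9]1[CH:1]=[C:4](C(F)(F)F)[N:2](C)[N:3]1C` holds a five-membered ring of N9, N3, N2, C4 and C1, closed by the two new bonds, and its drawing carries no formal charge. In that ring N9 bears the methylene with the ester, N3 and N2 one methyl group each, C4 the trifluoromethyl group and C1 its hydrogen.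

Both barriers count from the separated molecules, at B3LYP-D3(BJ)/def2-SVP, with geometries and harmonic frequencies of that level, as ideal gases at 298.15 K and 1 atm each; in this class two molecules meet at the saddle point.

From electronic to Gibbs free energy a barrier adds three changes: zero-point energy, thermal enthalpy, and entropy times minus the temperature.

In electronic energy 6.9 kcal/mol, in free energy 20.0 kcal/mol: this reaction's correction comes to +13.1 kcal/mol.

Two molecules become one unit at the saddle point, so free motion turns into vibration: the entropy term alone comes to +12.5 kcal/mol.

Four in five of 338 counted reactions of the class show a correction from +12.1 kcal/mol to +14.7 kcal/mol, median +13.7 kcal/mol; here it lies inside that range.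

Adding 13.7 kcal/mol to the electronic barrier of each of these reactions gave the one in free energy to within 1.6 kcal/mol in at least four cases in five: the margin to keep.

Here: 6.9 kcal/mol plus 13.7 kcal/mol makes 20.6 kcal/mol, against 20.0 kcal/mol computed: 0.6 kcal/mol apart, inside the margin.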